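`[H]/[N:4]=[C:6](\N)[C:7](C)(O)[C:8](N)=O`

A methyl group and a hydroxyl group sit on C7 in this step, `[H]/[N:4]=[C:6](\N)[C:7](C)(O)[C:8](N)=O>>C/[C:7](O)=[C:6](\N)[NH:4][C:8](N)=O`, and the two other bonds of C7 run to C6 and C8. By its class are meant the steps of two public data sets, computed anew, that share its pattern of bonds formed, broken and changed in order between the same elements.

What is the reactant? It is an amidine. C6 carries an amino group and is double-bonded to N4, and N4 bears one hydrogen. C8 is the carbonyl carbon of a primary amide: it bears the carbonyl oxygen and a second amino group, and its third bond runs to C7. C7 bears no hydrogen. The amidine carbon C6 and the amide carbon C8 are therefore both attached to C7, and N4 stands two bonds away from C7, on the far side of C6.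

Which bonds change? Four bonds change, all among the atoms N4, C6, C7 and C8. N4-C8 forms and C8-C7 breaks. C6-C7 rises to a double bond, and N4-C6 drops to a single bond. The amide group, attached through C8, thus leaves C7 and ends on N4. No atom enters from outside and none departs: reactant and product are isomers, and neither side as drawn has a formal charge.

What shape do the reacting atoms take on the way? At the saddle point N4, C6, C7 and C8 form a ring of four atoms.

What is new in the product? C8 is now the carbonyl carbon of a urea, with N4 as its new nitrogen neighbour. C6 and C7 are joined by a carbon-carbon double bond, and C7 keeps its methyl and hydroxyl groups on that double bond.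

On geometries from B3LYP-D3(BJ)/def2-SVP throughout: electronic energies in the gas phase, with barriers from the minimum at the reactant end of the path.

At B3LYP/def2-SVP this step's barrier is 62.9 kcal/mol, at B3LYP-D3(BJ)/def2-SVP 63.9 kcal/mol: a move by +1.0 kcal/mol. The 282 steps of its class computed alike show -0.1 kcal/mol in the median for that change, eight of ten between -0.8 kcal/mol and +0.5 kcal/mol: this step lies over the upper end of that span. A small median move, -0.1 kcal/mol: what counts on a next step of this class computed alike is the allowance, 0.7 kcal/mol around the barrier at B3LYP/def2-SVP with the median added: it held in eight of ten or more of these steps. This step's own sum, 62.8 kcal/mol, misses its barrier at B3LYP-D3(BJ)/def2-SVP by 1.1 kcal/mol: more than the allowance; without the median added the miss is 1.0 kcal/mol; this step is itself among the 282 steps counted.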